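Which bonds have to be made and broken in `N#C[C:4](=[CH2:5])[CH-:3][N+:1]#[C:7]C(F)(F)F>>N#C[C:4]1=[CH:3][N:1]=[C:7](C(F)(F)F)[CH2:5]1`? One bond has to be made, C7-C5, and none has to be broken.

As drawn, from left to right, this step is a 1,5-electrocyclisation of a C-vinyl nitrile ylide.

What does the reactant carry at these atoms? The reactant `[CH2:5]=[C:4](C#N)[CH-:3][N+:1]#[C:7]C(F)(F)F` is an open chain with two formal charges: C3 bears one hydrogen and the negative charge, and N1 bears the positive charge. N1 stands between C3 and C7 and has a triple bond to C7, which bears the trifluoromethyl group. C3 is also joined to C4, which bears the cyano group and a double bond to the methylene end, C5. C5 and C7 are the two ends of the chain C5, C4, C3, N1, C7.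

What is new in the product? The product `N#C[C:4]1=[CH:3][N:1]=[C:7](C(F)(F)F)[CH2:5]1` is a neutral five-membered ring of N1, C3, C4, C5 and C7. C4-C5 drops to a single bond, C3-C4 rises to a double bond, and N1 now has a double bond to C7. C5 is a ring methylene carbon between C4 and C7.

Both barriers are electronic energies in the gas phase, counted from the reactant at its lowest located minimum, on geometries from B3LYP-D3(BJ)/def2-SVP.

This step's barrier is 14.4 kcal/mol at B3LYP/def2-SVP and 13.2 kcal/mol at B3LYP-D3(BJ)/def2-SVP: it moves by -1.2 kcal/mol. The median move among 145 steps of its class computed alike is -1.1 kcal/mol; eight of ten are found in the span from -2.5 kcal/mol to -0.3 kcal/mol: this step lies inside that span. In size the class's median move, -1.1 kcal/mol, stays under the allowance, so the allowance matters more; take what B3LYP/def2-SVP gives for the barrier of a next step computed alike, add the class's median, and the result estimates the B3LYP-D3(BJ)/def2-SVP barrier within an allowance of 1.4 kcal/mol: eight of ten or more of the counted steps lay inside. If nothing is added, this step's barrier at B3LYP/def2-SVP is 1.2 kcal/mol off the one at B3LYP-D3(BJ)/def2-SVP; the median puts the sum at 13.3 kcal/mol, a distance of 0.1 kcal/mol: within the allowance. This step belongs to the 145 steps counted.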